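`CC[C@@:9]1(c2cc(F)cc(F)c2)[CH2:1][C:7](=O)[O:8]1>>CC[C:9](c1cc(F)cc(F)c1)=[CH2:1].O=[C:7]=[O:8]`

`CC[C@@:9]1(CC#N)[CH2:1][C:7](=O)[O:8]1>>CC[C:9](CC#N)=[CH2:1].O=[C:7]=[O:8]`

The two reactions shown share their class: either one, taken from left to right as drawn, is a loss of carbon dioxide from a beta-lactone ([2+2] cycloreversion to an alkene).

Same in both: the left-hand side is one molecule, a four-membered ring of three carbons and one oxygen. Same on the right: two molecules, an alkene and carbon dioxide. Reading round the ring gives C9, C1, C7, O8, with O8 bonded back to C9. C7 carries the carbonyl oxygen, and C1 is the ring methylene. C9 bears an ethyl group and one other substituent.

Bond changes, for both reactions at once. C1-C7 breaks. C9-O8 breaks. C1-C9 rises to a double bond, and C1 is now the methylene end of the alkene. O8-C7 rises to a double bond, and C7 with its two oxygens is the carbon dioxide.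

The one group that differs is the other substituent on C9. In the 3,5-difluorophenyl member it is a benzene ring bonded to C9 through one ring carbon, with the two fluorines meta to that carbon. In the cyanomethyl member it is a methylene bonded to C9, and that methylene carries the cyano group. Either way the changed group sits directly on C9, an atom whose bonds change. On the left, C9 is the ring carbon bonded to O8; on the right, it is the alkene carbon bonded to C1. The fluorines and the cyano group stand further off.

Lower means further towards the negative; at 1.0 kcal/mol or less apart, two reaction energies are too close to call; only the medium changes; the reaction energies stay electronic and at B3LYP-D3(BJ)/def2-SVP; the structures of reactants and products were optimised once, in the gas phase, and both media use them; both reaction energies are defined alike: the difference between the separate, relaxed molecules of the two sides, with the left-hand side subtracted.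

In the gas phase the 3,5-difluorophenyl member shows a reaction energy of -7.7 kcal/mol, the cyanomethyl member one of -6.5 kcal/mol, so that the 3,5-difluorophenyl member lies 1.2 kcal/mol lower.

In a conductor-like polarizable continuum model of toluene, -6.3 kcal/mol is computed as the reaction energy of the 3,5-difluorophenyl member, -5.0 kcal/mol as that of the cyanomethyl member; the two differ by 1.3 kcal/mol, with the 3,5-difluorophenyl member the lower.

The difference, the cyanomethyl member's reaction energy less the 3,5-difluorophenyl member's, is itself a reaction energy: that of a formal exchange, the cyanomethyl member's reaction run forwards and the 3,5-difluorophenyl member's run backwards.

The shifts from the gas phase to the conductor-like model of toluene are +1.4 kcal/mol (the 3,5-difluorophenyl member) and +1.5 kcal/mol (the cyanomethyl member); with its sign, the difference is +1.2 kcal/mol before and +1.3 kcal/mol after the change, 0.1 kcal/mol apart.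

From 106 reactions of this class 196 pairs were formed and counted: signs aside, the median is 1.4 kcal/mol for a reaction energy's shift and 0.3 kcal/mol for a difference's change, and 0.5 kcal/mol bounds the change in eight pairs out of ten; for the 140 pairs that can be ranked in the gas phase, the ranking in the conductor-like model of toluene is the same in 133, reversed in none and too close to call in 7; that count includes this pair.

Looking ahead to the next pair of this class, estimate the difference in the conductor-like model of toluene by the one in the gas phase; eight times out of ten the two lie within 0.5 kcal/mol; in 133 of the 140 ranked pairs the lower member stays the same; one reaction energy alone shifts by 1.4 kcal/mol in the median, at least double the 0.3 kcal/mol of a difference; the 0.5 kcal/mol reflects how the differences scatter, not how accurate the continuum model is.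

Held against that rule, this pair's difference changes by 0.1 kcal/mol, within the rule's 0.5 kcal/mol; and the 3,5-difluorophenyl member keeps the lower reaction energy from the gas phase to the conductor-like model of toluene.

How often such an estimate holds was counted on some computed cases of the class; for further cases it may hold less often.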